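I start from the drawing: `C[C:9](=[CH2:2])[O:4][CH2:6]/[CH:1]=[CH:7]/c1ccc(Br)cc1>>C[C:9]([CH2:2][C@H:7](c1ccc(Br)cc1)[CH:1]=[CH2:6])=[O:4]`. C2-C7 has to form. O4-C6 has to break. I read the ends of these two bonds. C2 is a methylene end, double-bonded to C9, and C9 also carries O4 and a methyl group. O4 is joined to C6, C6 to C1, and C1 is double-bonded to C7, which carries the bromophenyl ring. Now the rest of the drawing. C9-O4 rises to a double bond. C6-C1 rises to a double bond. C2-C9 drops to a single bond. C1-C7 drops to a single bond. The product is a ketone at C9, with a vinyl group on C7.

The step drawn here, read from left to right, is a Claisen-type [3,3]-sigmatropic rearrangement of an allyl vinyl or allyl aryl ether, sulfide or amine.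

At the saddle point the reacting atoms form a ring of six atoms, and its shape is a boat. I found that saddle point and the minima on both sides by optimising at B3LYP-D3(BJ)/def2-SVP. Every other level is a single point on those structures. So I have three questions. How high is the barrier at the level of the geometry? What does each other level give? How far does each of those barriers stand from the one I begin with?

For the energies, I fix one convention: the setting, unless another is named: electronic energy, B3LYP-D3(BJ)/def2-SVP, the gas phase, with a barrier measured from the reactant at its lowest located minimum. The calculation finds a 28.5 kcal/mol barrier at B3LYP-D3(BJ)/def2-SVP in the gas phase, in electronic energy, above the reactant at its lowest located minimum. I take the other levels name by name, one basis set after the other. Next comes a 27.2 kcal/mol barrier at B3LYP-D3(BJ)/def2-TZVP//B3LYP-D3(BJ)/def2-SVP in the gas phase, in electronic energy, above the reactant at its lowest located minimum. I turn to the next name and write down a 32.3 kcal/mol barrier at PBE0-D3(BJ)/def2-SVP//B3LYP-D3(BJ)/def2-SVP in the gas phase, in electronic energy, above the reactant at its lowest located minimum. Its partner level brings a 31.3 kcal/mol barrier at PBE0-D3(BJ)/def2-TZVP//B3LYP-D3(BJ)/def2-SVP in the gas phase, in electronic energy, above the reactant at its lowest located minimum. Then I reach a 35.4 kcal/mol barrier at ωB97M-V/def2-TZVP//B3LYP-D3(BJ)/def2-SVP in the gas phase, in electronic energy, above the reactant at its lowest located minimum. The final single point carries a 35.0 kcal/mol barrier at ωB97X-D/def2-TZVP//B3LYP-D3(BJ)/def2-SVP in the gas phase, in electronic energy, above the reactant at its lowest located minimum.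

Now the other end of the step, the product. I begin with a reaction energy of -15.7 kcal/mol at B3LYP-D3(BJ)/def2-SVP in the gas phase, in electronic energy, between the reactant and the product, each at its lowest located minimum. Next stands a reaction energy of -14.8 kcal/mol at B3LYP-D3(BJ)/def2-TZVP//B3LYP-D3(BJ)/def2-SVP in the gas phase, in electronic energy, between the reactant and the product, each at its lowest located minimum. I note a reaction energy of -17.0 kcal/mol at PBE0-D3(BJ)/def2-SVP//B3LYP-D3(BJ)/def2-SVP in the gas phase, in electronic energy, between the reactant and the product, each at its lowest located minimum. Then comes a reaction energy of -15.8 kcal/mol at PBE0-D3(BJ)/def2-TZVP//B3LYP-D3(BJ)/def2-SVP in the gas phase, in electronic energy, between the reactant and the product, each at its lowest located minimum. After that I have a reaction energy of -17.6 kcal/mol at ωB97M-V/def2-TZVP//B3LYP-D3(BJ)/def2-SVP in the gas phase, in electronic energy, between the reactant and the product, each at its lowest located minimum. I close this row with a reaction energy of -17.6 kcal/mol at ωB97X-D/def2-TZVP//B3LYP-D3(BJ)/def2-SVP in the gas phase, in electronic energy, between the reactant and the product, each at its lowest located minimum.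

Back to the barrier, for the third question. I keep the same order of levels. From B3LYP-D3(BJ)/def2-SVP to B3LYP-D3(BJ)/def2-TZVP//B3LYP-D3(BJ)/def2-SVP the barrier, counted from the reactant at its lowest located minimum, falls by 1.3 kcal/mol; both barriers are in electronic energy in the gas phase. On to the next name: from B3LYP-D3(BJ)/def2-SVP to PBE0-D3(BJ)/def2-SVP//B3LYP-D3(BJ)/def2-SVP the barrier, counted from the reactant at its lowest located minimum, rises by 3.8 kcal/mol; both barriers are in electronic energy in the gas phase. With its partner level, from B3LYP-D3(BJ)/def2-SVP to PBE0-D3(BJ)/def2-TZVP//B3LYP-D3(BJ)/def2-SVP the barrier, counted from the reactant at its lowest located minimum, rises by 2.8 kcal/mol; both barriers are in electronic energy in the gas phase. Two levels remain. I take them one at a time. From B3LYP-D3(BJ)/def2-SVP to ωB97M-V/def2-TZVP//B3LYP-D3(BJ)/def2-SVP the barrier, counted from the reactant at its lowest located minimum, rises by 6.9 kcal/mol; both barriers are in electronic energy in the gas phase. And for the final one, from B3LYP-D3(BJ)/def2-SVP to ωB97X-D/def2-TZVP//B3LYP-D3(BJ)/def2-SVP the barrier, counted from the reactant at its lowest located minimum, rises by 6.5 kcal/mol; both barriers are in electronic energy in the gas phase.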